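`FC(F)(F)[C:4](=[CH2:7])[CH-:1][N+:9]#[C:5]c1ccoc1`

A trifluoromethyl group sits on C4, the inner carbon of a vinyl unit whose outer end is the methylene carbon C7. C4 is also bonded to C1, the carbon with one hydrogen and the formal negative charge. C1 is bonded to N9, which carries the formal positive charge and a triple bond to C5, and C5 bears a furan ring. The step is drawn as `FC(F)(F)[C:4](=[CH2:7])[CH-:1][N+:9]#[C:5]c1ccoc1>>FC(F)(F)[C:4]1=[CH:1][N:9]=[C:5](c2ccoc2)[CH2:7]1`. The step drawn here, read from left to right, is a 1,5-electrocyclisation of a C-vinyl nitrile ylide. As drawn, one new bond appears: C5-C7 forms and closes the ring. C1-C4 rises to a double bond, C4-C7 drops to a single bond, and the triple bond C5-N9 becomes a double bond. The product is a neutral five-membered ring with one nitrogen atom.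

What number, then, is "the barrier" of this saddle point? From which minimum is it counted, and how far does it move with the level of theory and the surrounding medium? For the count, unless something else is named, an energy here is an electronic energy at ωB97M-V/def2-TZVP on geometries from B3LYP-D3(BJ)/def2-SVP in the gas phase and a barrier is counted from the reactant at its lowest located minimum. On this convention the ring closure has a 10.1 kcal/mol barrier at ωB97M-V/def2-TZVP//B3LYP-D3(BJ)/def2-SVP in the gas phase, in electronic energy, above the reactant at its lowest located minimum.

The minimum at the reactant end of the path is a starting point of its own. The same saddle point also has a 9.1 kcal/mol barrier at ωB97M-V/def2-TZVP//B3LYP-D3(BJ)/def2-SVP in the gas phase, in electronic energy, above the minimum at the reactant end of the path.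

Now the level of theory, with the geometries held fixed. One set of structures, the saddle point and the minima on both sides as optimised at B3LYP-D3(BJ)/def2-SVP, gives a barrier in electronic energy above the reactant at its lowest located minimum in the gas phase of 13.3 kcal/mol at B3LYP-D3(BJ)/def2-SVP, 12.9 kcal/mol at B3LYP/6-31G(d), 12.4 kcal/mol at ωB97X-D/def2-SVP, 11.4 kcal/mol at ωB97X-D/def2-TZVP and 10.1 kcal/mol at ωB97M-V/def2-TZVP. Each shift can be read against the level of the geometries themselves. For the first comparison, going from B3LYP-D3(BJ)/def2-SVP to B3LYP/6-31G(d)//B3LYP-D3(BJ)/def2-SVP, in electronic energy in the gas phase, moves the barrier, counted from the reactant at its lowest located minimum, by 0.4 kcal/mol: the two values count as about the same. For the second, going from B3LYP-D3(BJ)/def2-SVP to ωB97X-D/def2-SVP//B3LYP-D3(BJ)/def2-SVP, in electronic energy in the gas phase, moves the barrier, counted from the reactant at its lowest located minimum, by 0.9 kcal/mol: the two values count as about the same. For the third, going from B3LYP-D3(BJ)/def2-SVP to ωB97X-D/def2-TZVP//B3LYP-D3(BJ)/def2-SVP, in electronic energy in the gas phase, lowers the barrier, counted from the reactant at its lowest located minimum, by 1.9 kcal/mol.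

Four continuum media come last. At B3LYP-D3(BJ)/def2-SVP, in electronic energy, a conductor-like polarizable continuum model of acetonitrile in place of the gas phase moves the barrier, counted from the reactant at its lowest located minimum, by 0.3 kcal/mol: the two values count as about the same. Next, at B3LYP-D3(BJ)/def2-SVP, in electronic energy, the SMD (solvation model based on density) continuum model of acetonitrile in place of the gas phase moves the barrier, counted from the reactant at its lowest located minimum, by 0.0 kcal/mol: the two values count as about the same. For the third medium, at B3LYP-D3(BJ)/def2-SVP, in electronic energy, a conductor-like polarizable continuum model of toluene in place of the gas phase moves the barrier, counted from the reactant at its lowest located minimum, by 0.2 kcal/mol: the two values count as about the same. For the fourth, at B3LYP-D3(BJ)/def2-SVP, in electronic energy, the SMD (solvation model based on density) continuum model of toluene in place of the gas phase moves the barrier, counted from the reactant at its lowest located minimum, by 0.4 kcal/mol: the two values count as about the same.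

Where does the step lead? The path ends at the ring `FC(F)(F)C1=CN=C(c2ccoc2)C1`. The step has a reaction energy of -44.0 kcal/mol at B3LYP-D3(BJ)/def2-SVP in the gas phase, in electronic energy, between the minima at the two ends of the path. It also has a reaction energy of -52.1 kcal/mol at ωB97M-V/def2-TZVP//B3LYP-D3(BJ)/def2-SVP in the gas phase, in electronic energy, between the minima at the two ends of the path.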